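The starting molecule is `Clc1ccc([C:2]([O:1][CH2:3][CH:7]=[CH2:4])=[CH2:8])cc1`. Its ether oxygen O1 links two unsaturated arms. On one side stands C2, which carries the para-chlorophenyl ring and a double bond to the methylene end C8. On the other side stands the allyl chain, running from the methylene carbon C3 through C7 to the terminal methylene C4. Apart from the aryl group on C2, the reacting atoms bear hydrogens only.

Which bonds have to change? The whole event is `Clc1ccc([C:2]([O:1][CH2:3][CH:7]=[CH2:4])=[CH2:8])cc1>>Clc1ccc([C:2](=[O:1])[CH2:8][CH2:4][CH:7]=[CH2:3])cc1`. C8-C4 forms and O1-C3 breaks. C2-O1 rises to a double bond, and so does C3-C7. C8-C2 drops to a single bond, as does C7-C4. The product is the ketone `C=CCCC(=O)c1ccc(Cl)cc1`, with the carbonyl carbon next to the aryl ring.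

Where is the fork? Both paths change the same bonds and lead to the same product. The reacting atoms form a ring of six atoms at the transition state, and this ring can take two shapes, which give the paths their names: boat and chair.

What would one say from the structures alone? The forecaster reasoned that an open chain with no ring constraint should be free to adopt either shape. It reasoned that in the chair the two partial bonds would lie staggered, with good overlap expected between the termini. In the boat the forecaster pictured the partial bonds eclipsed, with the hydrogens of the two halves expected to come near one another. The forecaster thought that the aryl group would be placed about equally in both shapes, and that it should act on both transition states alike. The forecaster expected that the chair path would have the lower barrier, by a gap that should be ordinary for an unconstrained chain.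

To settle this a convention is needed: energies are given in electronic energy at ωB97M-V/def2-TZVP//B3LYP-D3(BJ)/def2-SVP in the gas phase, unless something else is named, and a barrier is counted from the reactant at its lowest located minimum. On the ordering of the two shapes, the blind forecast that the chair path would have the lower barrier holds: the barrier in electronic energy above the reactant at its lowest located minimum at ωB97M-V/def2-TZVP//B3LYP-D3(BJ)/def2-SVP in the gas phase on the boat path, 34.2 kcal/mol, is higher than that on the chair path, 29.6 kcal/mol. As for the size of the separation, the blind forecast of 6.0 kcal/mol for the gap by which the chair path would lie below the other, both barriers taken in electronic energy above the reactant at its lowest located minimum at ωB97M-V/def2-TZVP//B3LYP-D3(BJ)/def2-SVP in the gas phase, came out 1.4 kcal/mol too large, which counts as a hit.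

What is the verdict between the paths? In the calculation the barrier in electronic energy above the reactant at its lowest located minimum at ωB97M-V/def2-TZVP//B3LYP-D3(BJ)/def2-SVP in the gas phase of the chair path lies 4.6 kcal/mol below that of the boat path, and the chair path is favoured over the boat path, of the paths computed.

Does the product side tell the paths apart? Here the reaction energy in electronic energy between the separate, relaxed molecules of the two sides at ωB97M-V/def2-TZVP//B3LYP-D3(BJ)/def2-SVP in the gas phase on the boat path, -20.7 kcal/mol, and that on the chair path, -20.7 kcal/mol, are about the same.

How do the saddle points look? The optimised boat structure shows 2.39 Å for C8-C4 and 1.93 Å for O1-C3 at the boat transition state. The chair structure shows 2.31 Å for C8-C4 and 1.87 Å for O1-C3 at the chair transition state. Side by side, C8-C4 at the boat transition state, 2.39 Å, is longer than that bond at the chair transition state, 2.31 Å, and O1-C3 at the boat transition state, 1.93 Å, is longer than that bond at the chair transition state, 1.87 Å.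

How far have the two bonds come? A word on the measure: by bond order is meant the Wiberg bond order in the IAO basis, at B3LYP-D3(BJ)/def2-SVP. For the new carbon-carbon bond, the share of its change in bond order that C8-C4 has made at the boat transition state, 30%, and that at the chair transition state, 33%, are about the same. For the carbon-oxygen bond that is given up, the share of its change in bond order that O1-C3 has made at the chair transition state, 48%, is smaller than that at the boat transition state, 55%. Within the boat, at the boat transition state, O1-C3 is further along than C8-C4. On the position along the path, the transition state is central in both paths.

Which C8-C4 distance goes with which barrier in these two paths?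

In this pair the lower barrier in electronic energy above the reactant at its lowest located minimum at ωB97M-V/def2-TZVP//B3LYP-D3(BJ)/def2-SVP in the gas phase goes with the shorter C8-C4 distance at the transition state.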